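When one dipole meets one alkene along an exo path and along an endo path, can the two barriers be told apart at all?

Let us put the reaction on the board: `[CH2:1]=[NH+:5][CH2-:7].C[C:4](Oc1ccccc1)=[CH2:3]>>C[C@@:4]1(Oc2ccccc2)[CH2:7][NH:5][CH2:1][CH2:3]1`. The dipole is `[CH2:1]=[NH+:5][CH2-:7]`. Reading along its three heavy atoms, C1 is a methylene carbon double-bonded to N5, N5 carries a hydrogen and the formal plus charge, and C7 is a methylene carbon with the formal minus charge. The alkene is `C[C:4](Oc1ccccc1)=[CH2:3]`. Its C3 is a methylene end, and its C4 bears the methyl group and the phenoxy group.

Now we join the ends. C1 goes to C3 and C7 goes to C4, and those are the two bonds that form. C1-N5 drops to a single bond, and C3-C4 drops to a single bond as well. Count round the new framework: C4, C7, N5, C1, C3, and back to C4. The product `C[C@:4]1(Oc2ccccc2)[CH2:3][CH2:1][NH:5][CH2:7]1` has a ring of five atoms, and C4 is now a ring carbon carrying the methyl and phenoxy groups.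

So where is the fork? Both paths make C1-C3 and C7-C4, and both arrive at that same drawn product. The paths part by name alone: one goes by exo, the other by endo, with the methyl group as the reference group. At both transition states the reacting atoms form a ring of five atoms.

Three questions stand open. How far have the two new bonds come at each transition state? How high is each barrier? And what, if anything, sets the two transition states apart?

To talk about how far a bond has come, we fix our terms: bond orders are Wiberg bond orders in the IAO basis and charges are IAO charges, at B3LYP-D3(BJ)/def2-SVP.

Take the exo path. We bring the dipole up to the alkene, and the optimised saddle point has 2.53 Å for C1-C3 and 2.41 Å for C7-C4 at the exo transition state. Now the endo path: its saddle point has 2.47 Å for C1-C3 and 2.46 Å for C7-C4 at the endo transition state.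

Both paths begin from the same two molecules, and we can place both saddle points on one scale. For the heights we need a convention: energies are given in electronic energy at ωB97M-V/def2-TZVP//B3LYP-D3(BJ)/def2-SVP in the gas phase and a barrier is counted from the separated molecules, unless something else is named. With that in place, the barrier in electronic energy above the separated molecules at ωB97M-V/def2-TZVP//B3LYP-D3(BJ)/def2-SVP in the gas phase on the exo path, 3.7 kcal/mol, and that on the endo path, 4.3 kcal/mol, are about the same.

How wide is the gap between them? The barrier in electronic energy above the separated molecules at ωB97M-V/def2-TZVP//B3LYP-D3(BJ)/def2-SVP in the gas phase of the endo path and that of the exo path lie 0.6 kcal/mol apart, which counts as about the same. For the fork on our board, the exo path and the endo path lie too close to name a winner.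

What do we find at the product end? The exo path has a reaction energy on the exo path of -70.1 kcal/mol in electronic energy between the separate, relaxed molecules of the two sides at ωB97M-V/def2-TZVP//B3LYP-D3(BJ)/def2-SVP in the gas phase. The endo path has a reaction energy on the endo path of -69.1 kcal/mol in electronic energy between the separate, relaxed molecules of the two sides at ωB97M-V/def2-TZVP//B3LYP-D3(BJ)/def2-SVP in the gas phase.

Back to the saddle points, one question at a time. Take C1-C3 across the two paths: C1-C3 at the endo transition state, 2.47 Å, is shorter than that bond at the exo transition state, 2.53 Å. Then take C7-C4 across the two paths: C7-C4 at the exo transition state, 2.41 Å, is shorter than that bond at the endo transition state, 2.46 Å.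

Now we set the two new bonds of one path side by side: C7-C4 at the exo transition state, 2.41 Å, is shorter than C1-C3, 2.53 Å. On the other path, C1-C3 at the endo transition state, 2.47 Å, and C7-C4, 2.46 Å, are about the same.

How far along is each bond on the exo path? At the exo transition state, C7-C4 and C1-C3 are about equally far along. And on the endo path? At the endo transition state, C1-C3 and C7-C4 are about equally far along.

Where along the reaction do the two saddle points stand? The transition state is early in both paths.

What of the four carbons that carry the new bonds? The two paths are about the same in the charge on C1, the charge on C7, the charge on C3 and the charge on C4, all at the transition state.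

The board gets a final pair of numbers: the barrier in electronic energy above the separated molecules at B3LYP-D3(BJ)/def2-SVP in the gas phase on the exo path, 0.8 kcal/mol, and that on the endo path, 1.1 kcal/mol, are about the same.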